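In `C[c:11]1[n:9][n:5][cH:8][n:7][n:6]1` a methyl group sits on C11 and a hydrogen on C8, and each of these two ring carbons is bonded to two ring nitrogens. In `[CH:4]#[C:3]OC` a methoxy group sits on C3 of the triple bond, while C4 bears a hydrogen. The step as drawn is `C[c:11]1[n:9][n:5][cH:8][n:7][n:6]1.CO[C:3]#[CH:4]>>CO[C:3]1=[CH:4][C@@H:8]2[N:5]=[N:9][C@@:11]1(C)[N:6]=[N:7]2`. As drawn, from left to right, this step is a Diels-Alder reaction of an azine with an alkyne. Two bonds form, C11-C3 and C8-C4. C3-C4 drops from a triple to a double bond, N9-N5 and N6-N7 each rise to a double bond, and C11-N6, C11-N9, N5-C8 and N7-C8 each drop to a single bond. All four nitrogens stay in the product, `COC1=C[C@H]2N=N[C@]1(C)N=N2`.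

The forecaster reasoned that the ring should be strongly electron-poor and that the methoxy group should raise the filled orbital of the alkyne. Those two features would ease the reaction. The forecaster argued that the methyl group on C11 would add to the barrier and that the linear alkyne would have to bend. The forecaster judged that these factors would balance to set the height of the barrier. For the reaction energy, the forecaster reasoned that the ring would give up its stabilisation and that the driving force of nitrogen loss would still be absent.

Unless something else is named, barriers are counted from the separated molecules and given in electronic energy, in the gas phase, at ωB97M-V/def2-TZVP//B3LYP-D3(BJ)/def2-SVP. The step has a barrier of 17.5 kcal/mol at ωB97M-V/def2-TZVP//B3LYP-D3(BJ)/def2-SVP in the gas phase, in electronic energy, above the separated molecules. The blind forecast of 22.0 kcal/mol for the barrier in electronic energy above the separated molecules at ωB97M-V/def2-TZVP//B3LYP-D3(BJ)/def2-SVP in the gas phase was 4.5 kcal/mol too high. The same saddle point can be followed across several levels of theory. Keeping the structures of the saddle point and of the minima on both sides as B3LYP-D3(BJ)/def2-SVP gave them, the barrier in electronic energy above the separated molecules in the gas phase is 13.3 kcal/mol at B3LYP-D3(BJ)/def2-SVP, 17.6 kcal/mol at M06-2X/def2-TZVP, 18.6 kcal/mol at ωB97X-D/6-311+G(d,p), 17.3 kcal/mol at ωB97X-D/def2-SVP and 17.5 kcal/mol at ωB97M-V/def2-TZVP. Three shifts against the level of the geometries complete this comparison. First, in electronic energy in the gas phase, the change from B3LYP-D3(BJ)/def2-SVP to M06-2X/def2-TZVP//B3LYP-D3(BJ)/def2-SVP raises the barrier, counted from the separated molecules, by 4.3 kcal/mol. Next, in electronic energy in the gas phase, the change from B3LYP-D3(BJ)/def2-SVP to ωB97X-D/6-311+G(d,p)//B3LYP-D3(BJ)/def2-SVP raises the barrier, counted from the separated molecules, by 5.3 kcal/mol. Then, in electronic energy in the gas phase, the change from B3LYP-D3(BJ)/def2-SVP to ωB97X-D/def2-SVP//B3LYP-D3(BJ)/def2-SVP raises the barrier, counted from the separated molecules, by 4.0 kcal/mol.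

Four shifts of another kind come last. Going from the gas phase to a conductor-like polarizable continuum model of acetonitrile at B3LYP-D3(BJ)/def2-SVP, in electronic energy, moves the barrier, counted from the separated molecules, by 0.4 kcal/mol: the two values count as about the same. With the second model, going from the gas phase to the SMD (solvation model based on density) continuum model of acetonitrile at B3LYP-D3(BJ)/def2-SVP, in electronic energy, raises the barrier, counted from the separated molecules, by 1.9 kcal/mol. The last pair repeats this comparison. Going from the gas phase to a conductor-like polarizable continuum model of toluene at B3LYP-D3(BJ)/def2-SVP, in electronic energy, moves the barrier, counted from the separated molecules, by 0.3 kcal/mol: the two values count as about the same. Again with the second model, going from the gas phase to the SMD (solvation model based on density) continuum model of toluene at B3LYP-D3(BJ)/def2-SVP, in electronic energy, raises the barrier, counted from the separated molecules, by 2.5 kcal/mol.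

The path ends with a reaction energy of -40.5 kcal/mol at B3LYP-D3(BJ)/def2-SVP in the gas phase, in electronic energy, between the minima at the two ends of the path. It also has a reaction energy of -43.2 kcal/mol at ωB97M-V/def2-TZVP//B3LYP-D3(BJ)/def2-SVP in the gas phase, in electronic energy, between the minima at the two ends of the path. The step has a reaction energy of -48.9 kcal/mol at ωB97M-V/def2-TZVP//B3LYP-D3(BJ)/def2-SVP in the gas phase, in electronic energy, between the separate, relaxed molecules of the two sides. The blind forecast of -8.0 kcal/mol for the reaction energy in electronic energy between the separate, relaxed molecules of the two sides at ωB97M-V/def2-TZVP//B3LYP-D3(BJ)/def2-SVP in the gas phase was 40.9 kcal/mol too high.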